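What barrier does the step `CC[S@:3](=O)[O:2][CH2:1][C:7]#[C:8]c1ccc(Br)cc1>>CC[S:3](=O)(=[O:2])[C:8](c1ccc(Br)cc1)=[C:7]=[CH2:1]` have at two levels of calculation, where does that step stand among the steps of its class, and what allowance follows for a next step of the class? The bond to make is C8-S3 and the bond to break is C1-O2. The step drawn here, read from left to right, is a [2,3] rearrangement of a propargyl sulfinate to an allenyl sulfone. In the reactant `CC[S@:3](=O)[O:2][CH2:1][C:7]#[C:8]c1ccc(Br)cc1`, the sulfinate sulfur S3 carries an ethyl group, one doubly bonded oxygen and the singly bonded O2, and it is drawn as a stereocentre. O2 is joined to the methylene carbon C1, and C1 is joined to the alkyne carbon C7. C7 is triply bonded to C8, and C8 carries a phenyl ring with a bromine atom para to the alkyne. At the saddle point S3, O2, C1, C7 and C8 are the reacting atoms, in a ring of five atoms. In the product `[CH2:1]=[C:7]=[C:8](c1ccc(Br)cc1)[S:3](=O)(=[O:2])CC`, C8 bears S3 and the aryl ring. C7-C1 rises to a double bond and C8-C7 drops to a double bond, which gives an allene with C1 as its methylene end. O2-S3 rises to a double bond, and S3 now bears two doubly bonded oxygens, the ethyl group and C8, as the sulfur of a sulfone. On geometries from B3LYP-D3(BJ)/def2-SVP throughout: electronic energies in the gas phase, with barriers from the reactant at its lowest located minimum. -5.2 kcal/mol: by so much this step's barrier moves from B3LYP-D3(BJ)/def2-SVP, 32.8 kcal/mol, to ωB97M-V/def2-TZVP, 27.6 kcal/mol. In its class 85 steps are computed alike, median move -4.6 kcal/mol; eight of ten moves range from -6.4 kcal/mol to +0.5 kcal/mol: this step lies inside that span. The class's median move, -4.6 kcal/mol, is smaller than the allowance, so it is the allowance that counts; the class's median added to the barrier at B3LYP-D3(BJ)/def2-SVP estimates the barrier at ωB97M-V/def2-TZVP for a next step computed alike, 5.1 kcal/mol being the allowance: in eight of ten cases or more a counted step stayed within the allowance. With nothing added this step's barriers at B3LYP-D3(BJ)/def2-SVP and at ωB97M-V/def2-TZVP lie 5.2 kcal/mol apart; the sum with the median is 28.2 kcal/mol, 0.6 kcal/mol the distance left: within the allowance. This step is not among the 85 steps counted.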